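Which bonds change between which atoms in this step, what barrier does it have in two kinds of calculation, and where does it stand among the steps of its class?

The reaction as drawn is `CN(C)C(=O)[C@H:1]([CH3:3])[O:7][C:2](C(F)(F)F)=[O:8]>>CN(C)C(=O)[CH:1]=[CH2:3].FC(F)(F)[C:2](=[O:7])[OH:8]`. The reacting carbon C1 carries one hydrogen, the carbonyl carbon of a dimethylamide group, the methyl carbon C3 and the ester oxygen O7. O7 is joined to C2, the carbonyl carbon of the ester group, and C2 bears the trifluoromethyl group and the carbonyl oxygen O8. H3 is one of the three hydrogens on C3. The reactant is thus the trifluoroacetate ester `C[C@H](OC(=O)C(F)(F)F)C(=O)N(C)C`, and the two products are `C=CC(=O)N(C)C` and trifluoroacetic acid, `O=C(O)C(F)(F)F`.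

As drawn, from left to right, this step is an ester pyrolysis (syn elimination of an acid from a carboxylic or carbonic ester).

One molecule splits into two, with no other reagent drawn. Two bonds break and one forms. H3 passes from carbon to oxygen: H3-C3 breaks and H3-O8 forms. C1-O7 also breaks, and this parts the ester oxygen from the carbon chain. C3-C1 rises to a double bond. Within the ester group, O7-C2 rises to a double bond and C2-O8 drops to a single bond, and the two oxygens trade roles: O7 is now the carbonyl oxygen of the acid, and O8 is its hydroxyl oxygen, bearing the former H3. In the new alkene, C1 bears one hydrogen and the dimethylamide group, and C3 is a methylene end. At the saddle point the reacting atoms C1, C3, H3, O8, C2 and O7 form a ring of six atoms, with the amide carbonyl group s-cis to the forming C3-C1 double bond.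

The geometries come from B3LYP-D3(BJ)/def2-SVP; the barriers, electronic energies in the gas phase, count from the reactant at its lowest located minimum. 43.3 kcal/mol at B3LYP/def2-SVP, 42.6 kcal/mol at B3LYP-D3(BJ)/def2-SVP: this step's barrier moves by -0.7 kcal/mol between the two. Over 151 steps of the class, computed alike, that change has a median of -0.2 kcal/mol; its middle eight tenths run from -1.1 kcal/mol to +0.7 kcal/mol: this step lies inside that span. The class's median move, -0.2 kcal/mol, is small: what counts on a next step of this class computed alike is the allowance: the barrier at B3LYP/def2-SVP with the median added came within 0.9 kcal/mol of the barrier at B3LYP-D3(BJ)/def2-SVP in eight of ten or more of these steps. This step's own sum, 43.1 kcal/mol, misses its barrier at B3LYP-D3(BJ)/def2-SVP by 0.5 kcal/mol: within the allowance; without the median added the miss is 0.7 kcal/mol; this step is one of the 151 steps counted.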